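The diene `Br/[CH:2]=[CH:9]/[CH:8]=[CH2:7]` and the divinyl ketone `C=CC(=O)[CH:6]=[CH2:1]` are the starting structures of four rival paths, and these paths part in two ways. In the diene, C2 carries the bromine and C7 is the open methylene end. In the ketone, one vinyl group reacts, with C6 attached to the carbonyl carbon and C1 as its methylene end. Two new carbon-carbon bonds close a six-membered ring, and the ends of the diene can meet the ends of the vinyl group in two pairings. In the ortho pairing, `Br/[CH:2]=[CH:9]/[CH:8]=[CH2:7].C=CC(=O)[CH:6]=[CH2:1]>>C=CC(=O)[C@@H:6]1[C@H:2](Br)[CH:9]=[CH:8][CH2:7][CH2:1]1`, C7-C1 and C2-C6 form, and the ring carbons bearing the bromine and the carbonyl group stand side by side. In the meta pairing, `Br/[CH:2]=[CH:9]/[CH:8]=[CH2:7].C=CC(=O)[CH:6]=[CH2:1]>>C=CC(=O)[C@@H:6]1[CH2:7][CH:8]=[CH:9][C@@H:2](Br)[CH2:1]1`, C7-C6 and C2-C1 form, and C1 stands between those two ring carbons. On every path C8-C9 rises to a double bond, while C7-C8, C9-C2 and C1-C6 drop to single bonds. At each transition state the reacting atoms form a ring of six atoms, with the ketone's carbonyl group s-cis to the reacting C1-C6 double bond on all four paths, and each pairing comes in an endo and an exo form. The four products are `C=CC(=O)[C@H]1CCC=C[C@H]1Br` (endo ortho), `C=CC(=O)[C@H]1CCC=C[C@@H]1Br` (exo ortho), `C=CC(=O)[C@@H]1CC=C[C@@H](Br)C1` (exo meta) and `C=CC(=O)[C@@H]1CC=C[C@H](Br)C1` (endo meta). How far has each new bond come at each transition state? How high is each barrier, and where do the four transition states differ?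

For the progress of the new bonds, charges are IAO charges and bond orders are Wiberg bond orders in the IAO basis, at B3LYP-D3(BJ)/def2-SVP. Take the ortho pairing in its endo form. C7-C1 has made 48% of its change in bond order at the transition state of the endo ortho path, and C2-C6 has made 18% of its change in bond order. For the energies, barriers are counted from the separated molecules; unless something else is named they are given in electronic energy, in the gas phase, at ωB97M-V/def2-TZVP//B3LYP-D3(BJ)/def2-SVP. This structure has a barrier of 14.3 kcal/mol in electronic energy above the separated molecules at ωB97M-V/def2-TZVP//B3LYP-D3(BJ)/def2-SVP in the gas phase on the endo ortho path.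

The exo form makes the same two bonds, C7-C1 and C2-C6. C7-C1 has made 47% of its change in bond order at the transition state of the exo ortho path, and C2-C6 has made 22% of its change in bond order. The calculation assigns this structure a barrier of 14.9 kcal/mol in electronic energy above the separated molecules at ωB97M-V/def2-TZVP//B3LYP-D3(BJ)/def2-SVP in the gas phase on the exo ortho path.

The meta pairing exchanges the partners of C7 and C2. C7-C6 has made 27% of its change in bond order at the transition state of the exo meta path, and C2-C1 has made 43% of its change in bond order. This structure comes to a barrier of 15.7 kcal/mol in electronic energy above the separated molecules at ωB97M-V/def2-TZVP//B3LYP-D3(BJ)/def2-SVP in the gas phase on the exo meta path. The remaining form is endo. C7-C6 has made 26% of its change in bond order at the transition state of the endo meta path, and C2-C1 has made 43% of its change in bond order. Its optimised structure has a barrier of 15.3 kcal/mol in electronic energy above the separated molecules at ωB97M-V/def2-TZVP//B3LYP-D3(BJ)/def2-SVP in the gas phase on the endo meta path.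

Now the four barriers side by side. Within the ortho pairing, the barrier in electronic energy above the separated molecules at ωB97M-V/def2-TZVP//B3LYP-D3(BJ)/def2-SVP in the gas phase of the exo ortho path and that of the endo ortho path lie 0.6 kcal/mol apart, which counts as about the same. In the calculation, the endo ortho path and the exo ortho path lie too close to name a winner. Within the meta pairing, the barrier in electronic energy above the separated molecules at ωB97M-V/def2-TZVP//B3LYP-D3(BJ)/def2-SVP in the gas phase on the endo meta path, 15.3 kcal/mol, and that on the exo meta path, 15.7 kcal/mol, are about the same. Across the two pairings in their endo forms, the barrier in electronic energy above the separated molecules at ωB97M-V/def2-TZVP//B3LYP-D3(BJ)/def2-SVP in the gas phase of the endo ortho path and that of the endo meta path lie 1.0 kcal/mol apart, which counts as about the same. For the exo meta and endo ortho structures, the barrier in electronic energy above the separated molecules at ωB97M-V/def2-TZVP//B3LYP-D3(BJ)/def2-SVP in the gas phase on the exo meta path, 15.7 kcal/mol, is higher than that on the endo ortho path, 14.3 kcal/mol. The whole series has a range of 1.4 kcal/mol between the lowest and the highest value of the barrier in electronic energy above the separated molecules at ωB97M-V/def2-TZVP//B3LYP-D3(BJ)/def2-SVP in the gas phase in the series.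

Where do the transition states differ? Take the order of progress of the two new bonds. C7-C1 is further along than C2-C6 at the transition state of the endo ortho path, and C7-C1 is further along than C2-C6 at the transition state of the exo ortho path. At the transition state of the endo meta path, C7-C6 is less advanced than C2-C1, and C2-C1 is further along than C7-C6 at the transition state of the exo meta path. The carbon carrying the bromine offers a further point of comparison. The ortho structures show C2 with a charge of -0.20 e at the transition state of the endo ortho path and C2 with a charge of -0.19 e at the transition state of the exo ortho path. The meta structures show C2 with a charge of -0.16 e at the transition state of the exo meta path and C2 with a charge of -0.17 e at the transition state of the endo meta path. Where on the way to the products do these structures stand? The transition state is early in all four paths. What separates the four products? In rising order of the reaction energy in electronic energy between the separate, relaxed molecules of the two sides at ωB97M-V/def2-TZVP//B3LYP-D3(BJ)/def2-SVP in the gas phase: the exo meta path, -50.5 kcal/mol; the endo meta path, -48.5 kcal/mol, and the endo ortho path, -48.2 kcal/mol, and the exo ortho path, -48.0 kcal/mol, about the same.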